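The step as drawn is `[CH:6]#[N+:9][O-:3].C[C:1](C)=[S:7]>>C[C:1]1(C)[O:3][N:9]=[CH:6][S:7]1`. As drawn, from left to right, this step is a 1,3-dipolar cycloaddition of a nitrile oxide to a thiocarbonyl group. On the left, `[CH:6]#[N+:9][O-:3]` carries a single hydrogen on C6 as its one substituent, with a formal positive charge on N9 and a formal negative charge on O3. Its partner, `C[C:1](C)=[S:7]`, has two methyl groups on C1, the carbon of the carbon-sulfur double bond, and S7 is a terminal atom with no substituent. On the right stands one neutral molecule, `C[C:1]1(C)[O:3][N:9]=[CH:6][S:7]1`, which contains a five-membered ring. Two bonds form: C6-S7 joins the carbon end of the nitrile oxide to sulfur, and O3-C1 joins its oxygen end to the thiocarbonyl carbon. C6-N9, drawn as a triple bond on the left, drops to a double bond, and S7-C1 drops to a single bond. The formal charges on N9 and O3 are absent from the product as drawn.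

The level is B3LYP-D3(BJ)/def2-SVP in the gas phase, for geometries and harmonic frequencies too; both reaction energies are taken between the separate, relaxed molecules of the two sides, the reactant side's energy being taken off the product side's; the class is one in which two molecules become one; each species counts as an ideal gas at 1 atm, 298.15 K. A correction of +16.4 kcal/mol leads from this step's reaction energy of -40.7 kcal/mol in electronic energy to -24.3 kcal/mol in free energy. By itself the entropy term is +13.8 kcal/mol: of two molecules' translation and rotation only one molecule's is left in the product; zero-point energy and thermal enthalpy make up the other +2.6 kcal/mol of the correction. Whatever the class, over 22,021 computed steps in which two molecules become one, the largest with 28 non-hydrogen atoms, the middle one of the corrections is +18.1 kcal/mol; four in five stay between +16.1 kcal/mol and +19.7 kcal/mol; without a class to go by, the estimate is the electronic reaction energy plus 18.1 kcal/mol, give or take 2.0 kcal/mol. The margin is too narrow for some kinds of joining, though, whose correction is only about 15 kcal/mol. In this class by itself 71 steps are counted: a median correction of +16.5 kcal/mol, with four in five from +15.3 kcal/mol to +18.0 kcal/mol; this step lies inside that range. Knowing the class sharpens the estimate: add 16.5 kcal/mol to the electronic reaction energy of a further step to reach the one in free energy, margin 1.5 kcal/mol, that range's farthest reach from its median; such a margin covers the correction alone and says nothing of how accurate either reaction energy is. The coarser rule, worked on this step, gives -22.6 kcal/mol where the calculation has -24.3 kcal/mol: 1.7 kcal/mol apart, inside the coarser rule's margin of 2.0 kcal/mol. With the class known, -40.7 kcal/mol plus 16.5 kcal/mol comes to -24.2 kcal/mol, which leaves 0.1 kcal/mol to the computed -24.3 kcal/mol, inside the class's margin of 1.5 kcal/mol; here the class's rule comes nearer.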